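The bonds to make and break come straight off the drawing: `CC(C)C[C:9]1=[CH:7][C:4](=O)[CH2:6]1>>CC(C)C[C:9]([CH:7]=[C:4]=O)=[CH2:6]`. As drawn, from left to right, this step is an electrocyclic ring opening of a cyclobutenone to a vinylketene. C4-C6 is the one bond that breaks, and no bond forms between atoms that were unbonded. The reactant is a ring of four carbons, C9, C7, C4 and C6, with a double bond at C7-C9 and a carbonyl oxygen on C4. C9 carries an isobutyl group, C7 one hydrogen and C6 two hydrogens. The product is an open chain that runs from C6 through C9 and C7 to C4 and its oxygen. C4-C7 rises to a double bond, and C4 carries double bonds on both sides, to C7 and to the oxygen, as the ketene carbon. C9-C6 rises to a double bond, with C6 as a methylene end. C7-C9 drops to a single bond. A barrier is counted from the reactant at its lowest located minimum; all barriers rest on electronic energies from B3LYP-D3(BJ)/def2-SVP; a solvent model enters by single points alone, on the geometries optimised in the gas phase. This step's barrier stands at 25.7 kcal/mol in the gas phase and at 26.6 kcal/mol in a conductor-like polarizable continuum model of toluene, and the shift is +0.9 kcal/mol. In the class as counted, 919 steps, eight of ten shifts lie from +0.3 kcal/mol to +1.1 kcal/mol, around a median of +0.8 kcal/mol; this step is one of the counted; it lies within that span. As for a further step of this class, the barrier in the gas phase plus 0.8 kcal/mol serves as the estimate of the one in the conductor-like model of toluene; the margin that goes with the estimate is 0.5 kcal/mol, the span's greatest distance from the median; such a margin leaves the continuum model's own error aside; more than half of the median shift is margin here (0.5 kcal/mol of 0.8 kcal/mol): the direction carries to a further step, the size much less so. Worked through for this step, 25.7 kcal/mol plus 0.8 kcal/mol equals 26.5 kcal/mol, while the conductor-like model of toluene gives 26.6 kcal/mol, so that 0.1 kcal/mol lies between the two, inside the margin; had nothing been added, 0.9 kcal/mol would lie between the two.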